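`FC(c1c[cH:5][c:4]2[c:7]([n:3]n(C)c2c1)-[c:8]1[c:1](c(C(=O)N[C@H](c2cc(on2)C)C)[nH][cH:2]1)C)(F)F`
`c1(SC)nc2[nH]cc([c:13]2[c:12](-[c:15]2[cH:11]cc(c[c:14]2[CH3:10])C)[n:9]1)C`

A pyrrole ring and an indazole, joined by the single bond C7-C8, form the core of `FC(c1c[cH:5][c:4]2[c:7]([n:3]n(C)c2c1)-[c:8]1[c:1](c(C(=O)N[C@H](c2cc(on2)C)C)[nH][cH:2]1)C)(F)F`, compound P. The pyrrole nitrogen bonds to C2 and to the carbon holding the amide, and the amide nitrogen leads to a stereocentre bearing a methyl group and a methylisoxazole ring. The indazole holds a methyl group on the nitrogen bonded to N3 and a trifluoromethyl group on its benzene ring. The coordinates and energies stem from the neural network potential OrbMol v2. Of the four atoms beside the axis of compound P, N3 is bare, C4 belongs to a fused ring, C2 bears a hydrogen and C1 bears a methyl group.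

Next, a benzene ring meets a pyrimidine through the single bond C15-C12 in `c1(SC)nc2[nH]cc([c:13]2[c:12](-[c:15]2[cH:11]cc(c[c:14]2[CH3:10])C)[n:9]1)C`, compound Q. The pyrimidine is fused to a pyrrole at C13, with a methylthio group on the carbon between its ring nitrogens, and the pyrrole carries a methyl group on the carbon bonded to C13. A further methyl group sits on the benzene carbon opposite C15. Of the four atoms beside the axis of compound Q, C14 bears a methyl group, C11 bears a hydrogen, C13 belongs to a fused ring and N9 is bare.

Last, `c1[cH:20][c:17]2[n:21](-[c:23]3[c:22](C)cc(c[cH:16]3)-c3nc4c(cc(cc4)OC)s3)[n:18]nc2cc1`, compound R, links a benzotriazole to a benzene ring through the single bond N21-C23, with the ring nitrogen N21 bonded to C17 and N18. That benzene ring carries a benzothiazole on the carbon opposite C23, and the benzothiazole has a methoxy group on its own benzene ring. Around N21-C23 of compound R, C17 belongs to a fused ring, N18 is bare, C22 bears a methyl group and C16 bears a hydrogen.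

Each shows the passage of two joined aromatic rings through a common plane. Take the first of them and walk through the motion edge by edge. At the transition state C4 of compound P faces C2 and N3 faces C1. The twist about C7-C8 of compound P moves from about 35° through 0° in the transition structure to about 35°. On the edge where C4 of compound P faces C2, the closest contact at the saddle point is H5···H2 at 2.01 Å.

Now the same walk for the pyrimidine case. Going through the plane brings C14 of compound Q past N9 and C11 past C13. In the first minimum the angle between the two ring planes of compound Q is about 60°, at the transition state 2°, in the second minimum about 60°. Where C14 of compound Q passes N9, the nearest approach is H10···N9 at 2.51 Å.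

Then the benzotriazole case, where the axis starts at a ring nitrogen instead of a ring carbon. Going through the plane brings C17 of compound R past C16 and N18 past C22. The twist about N21-C23 of compound R reads 0° at the saddle, against about 55° in the first minimum and about 55° in the second minimum. At the transition state, where C17 of compound R meets C16, H20···H16 is down to 1.77 Å.

The potential mimics ωB97M-V with def2-TZVPD. On to the energies: how do the barriers rank? Barriers count from the first minimum, as gas-phase electronic energy. My table lists a saddle point 1.6 kcal/mol above the start for compound P and a climb of 6.8 kcal/mol to the saddle point for compound R. It also lists a 12.4 kcal/mol barrier for compound Q. A single starting conformer stands behind each barrier. The end of compound P lies at 0.0 kcal/mol against the start, which counts as level. A single way over the top was computed for each molecule, and more may exist. The end minus the start of compound Q comes to 0.0 kcal/mol, and the two count as level. These molecules differ in more than the groups next to the axis. End minus start of compound R comes to 0.0 kcal/mol, and the two count as level. Ranked by rising barrier: compound P, compound R, compound Q.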